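`FC(F)[C:1]#[N+:3][S-:7].C1CC[C:4](=[O:6])C1`

A difluoromethyl group sits on C1, and C1 is bonded to N3, which carries S7 at the end of the chain, with the positive formal charge on N3 and the negative one on S7. On the other partner, C4 is the carbonyl carbon of a five-membered carbon ring, double-bonded to O6, with a ring methylene group on each side. The whole step as drawn is `FC(F)[C:1]#[N+:3][S-:7].C1CC[C:4](=[O:6])C1>>FC(F)[C:1]1=[N:3][S:7][C:4]2(CCCC2)[O:6]1`. Two bonds form, C1-O6 and S7-C4. O6-C4 drops to a single bond, and C1-N3 is drawn triple on the left and double on the right. C1, N3, S7, C4 and O6 then make up a new five-membered ring, and C4 is shared with the old carbon ring.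

As drawn, from left to right, this step is a 1,3-dipolar cycloaddition of a nitrile sulfide to a carbonyl group.

The saddle point and the minima on both sides were optimised at B3LYP-D3(BJ)/def2-SVP, and every other level here is a single point on those geometries. How far does the barrier differ from level to level? How high does it stand at each? And what separates the two sides of the equation? Unless something else is named, an energy here is an electronic energy at B3LYP-D3(BJ)/def2-SVP in the gas phase, and a barrier is counted from the separated molecules.

Start with a change of basis set alone. In electronic energy in the gas phase, the change from B3LYP-D3(BJ)/def2-SVP to B3LYP-D3(BJ)/def2-TZVP//B3LYP-D3(BJ)/def2-SVP raises the barrier, counted from the separated molecules, by 3.6 kcal/mol. Now comes a different functional with a different basis set. In electronic energy in the gas phase, the change from B3LYP-D3(BJ)/def2-SVP to M06-2X/6-311+G(d,p)//B3LYP-D3(BJ)/def2-SVP raises the barrier, counted from the separated molecules, by 3.8 kcal/mol. Then a third functional goes on the original basis set. In electronic energy in the gas phase, the change from B3LYP-D3(BJ)/def2-SVP to ωB97X-D/def2-SVP//B3LYP-D3(BJ)/def2-SVP raises the barrier, counted from the separated molecules, by 3.1 kcal/mol. That third functional now goes with the basis set of the first change. In electronic energy in the gas phase, the change from B3LYP-D3(BJ)/def2-SVP to ωB97X-D/def2-TZVP//B3LYP-D3(BJ)/def2-SVP raises the barrier, counted from the separated molecules, by 6.7 kcal/mol.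

With the shifts in hand, what are the barriers themselves? With the saddle point and the minima on both sides kept as optimised at B3LYP-D3(BJ)/def2-SVP, the barrier in electronic energy above the separated molecules in the gas phase comes to 3.5 kcal/mol at B3LYP-D3(BJ)/def2-SVP, 7.1 kcal/mol at B3LYP-D3(BJ)/def2-TZVP, 7.3 kcal/mol at M06-2X/6-311+G(d,p), 6.6 kcal/mol at ωB97X-D/def2-SVP and 10.2 kcal/mol at ωB97X-D/def2-TZVP.

Now the reaction energies, in the same order of levels. For the closed ring, the calculation gives a reaction energy of -35.1 kcal/mol in electronic energy between the separate, relaxed molecules of the two sides at B3LYP-D3(BJ)/def2-SVP in the gas phase. Next in the row stands a reaction energy of -32.2 kcal/mol in electronic energy between the separate, relaxed molecules of the two sides at B3LYP-D3(BJ)/def2-TZVP//B3LYP-D3(BJ)/def2-SVP in the gas phase. The third value is a reaction energy of -40.1 kcal/mol in electronic energy between the separate, relaxed molecules of the two sides at M06-2X/6-311+G(d,p)//B3LYP-D3(BJ)/def2-SVP in the gas phase. Then come a reaction energy of -40.7 kcal/mol in electronic energy between the separate, relaxed molecules of the two sides at ωB97X-D/def2-SVP//B3LYP-D3(BJ)/def2-SVP in the gas phase and a reaction energy of -38.5 kcal/mol in electronic energy between the separate, relaxed molecules of the two sides at ωB97X-D/def2-TZVP//B3LYP-D3(BJ)/def2-SVP in the gas phase.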